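`C[C@H:8]1[CH:6]=[C:2](c2ccc(F)cc2)[CH2:5][S:4]1(=O)=O`

A methyl group stands on C8 and a fluorophenyl group on C2. C8 is bonded to S4 and to C6, and C2 is joined to C6 by the ring double bond. C5 is a methylene group bonded to C2 and to S4, and S4 carries two oxygens. The sulfone as drawn is a five-membered ring. The step reads `C[C@H:8]1[CH:6]=[C:2](c2ccc(F)cc2)[CH2:5][S:4]1(=O)=O>>C/[CH:8]=[CH:6]\[C:2](c1ccc(F)cc1)=[CH2:5].O=[S:4]=O`.

As drawn, from left to right, this step is a cheletropic loss of sulfur dioxide from a 3-sulfolene to a diene.

C8-S4 and C5-S4 break, and the sulfur leaves with both of its oxygens. C8-C6 rises to a double bond, C2-C5 rises to a double bond, and C6-C2 drops to a single bond.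

The forecaster reasoned that the fluorophenyl group would extend conjugation across the new double bond at C2. The forecaster thought that the methyl group on C8 would also stabilise the developing diene. It expected both groups to lower the barrier against the unsubstituted parent. The forecaster judged that the conjugated diene and free sulfur dioxide should lie below the sulfone in electronic energy.

How high is the saddle point? Unless something else is named, an energy here is an electronic energy at ωB97M-V/def2-TZVP on geometries from B3LYP-D3(BJ)/def2-SVP in the gas phase, and a barrier is counted from the reactant at its lowest located minimum. For this step the calculation finds a barrier of 38.3 kcal/mol in electronic energy above the reactant at its lowest located minimum at ωB97M-V/def2-TZVP//B3LYP-D3(BJ)/def2-SVP in the gas phase. The blind forecast of 33.0 kcal/mol for the barrier in electronic energy above the reactant at its lowest located minimum at ωB97M-V/def2-TZVP//B3LYP-D3(BJ)/def2-SVP in the gas phase was 5.3 kcal/mol too low.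

The minimum at the reactant end of the path is a starting point of its own, and the count from there comes to a barrier of 38.0 kcal/mol in electronic energy above the minimum at the reactant end of the path at ωB97M-V/def2-TZVP//B3LYP-D3(BJ)/def2-SVP in the gas phase.

The same saddle point can then be followed across levels of theory. With the saddle point and the minima on both sides kept as optimised at B3LYP-D3(BJ)/def2-SVP, the barrier in electronic energy above the reactant at its lowest located minimum in the gas phase comes to 23.8 kcal/mol at B3LYP-D3(BJ)/def2-SVP, 26.6 kcal/mol at B3LYP-D3(BJ)/6-31G(d), 33.0 kcal/mol at ωB97X-D/def2-SVP, 38.4 kcal/mol at ωB97X-D/def2-TZVP and 38.3 kcal/mol at ωB97M-V/def2-TZVP. One comparison stays with the same functional: in electronic energy in the gas phase, the change from B3LYP-D3(BJ)/def2-SVP to B3LYP-D3(BJ)/6-31G(d)//B3LYP-D3(BJ)/def2-SVP raises the barrier, counted from the reactant at its lowest located minimum, by 2.8 kcal/mol. A second changes the functional alone: in electronic energy in the gas phase, the change from B3LYP-D3(BJ)/def2-SVP to ωB97X-D/def2-SVP//B3LYP-D3(BJ)/def2-SVP raises the barrier, counted from the reactant at its lowest located minimum, by 9.2 kcal/mol. A third changes functional and basis set at once: in electronic energy in the gas phase, the change from B3LYP-D3(BJ)/def2-SVP to ωB97X-D/def2-TZVP//B3LYP-D3(BJ)/def2-SVP raises the barrier, counted from the reactant at its lowest located minimum, by 14.6 kcal/mol.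

Last comes the medium, with two continuum models for each of two solvents. Going from the gas phase to a conductor-like polarizable continuum model of acetonitrile at B3LYP-D3(BJ)/def2-SVP, in electronic energy, raises the barrier, counted from the reactant at its lowest located minimum, by 1.4 kcal/mol, and going from the gas phase to the SMD (solvation model based on density) continuum model of acetonitrile at B3LYP-D3(BJ)/def2-SVP, in electronic energy, raises the barrier, counted from the reactant at its lowest located minimum, by 1.5 kcal/mol. For the other solvent, going from the gas phase to a conductor-like polarizable continuum model of toluene at B3LYP-D3(BJ)/def2-SVP, in electronic energy, moves the barrier, counted from the reactant at its lowest located minimum, by 0.8 kcal/mol, which counts as about the same, and going from the gas phase to the SMD (solvation model based on density) continuum model of toluene at B3LYP-D3(BJ)/def2-SVP, in electronic energy, moves the barrier, counted from the reactant at its lowest located minimum, by 0.8 kcal/mol, which counts as about the same.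

Where does the step lead? The path ends with a reaction energy of 16.2 kcal/mol in electronic energy between the minima at the two ends of the path at ωB97M-V/def2-TZVP//B3LYP-D3(BJ)/def2-SVP in the gas phase. The geometry's own level gives a reaction energy of 4.3 kcal/mol in electronic energy between the minima at the two ends of the path at B3LYP-D3(BJ)/def2-SVP in the gas phase. The products, once apart, show a reaction energy of 20.7 kcal/mol in electronic energy between the separate, relaxed molecules of the two sides at ωB97M-V/def2-TZVP//B3LYP-D3(BJ)/def2-SVP in the gas phase. The blind forecast of -10.0 kcal/mol for the reaction energy in electronic energy between the separate, relaxed molecules of the two sides at ωB97M-V/def2-TZVP//B3LYP-D3(BJ)/def2-SVP in the gas phase was 30.7 kcal/mol too low.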